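I start from the bonds in `CC(C)[C:4]#[CH:2].Cl[B:5](Cl)[Cl:6]>>CC(C)/[C:4](=[CH:2]/[B:5](Cl)Cl)[Cl:6]`: C2-B5 has to form, C4-Cl6 has to form, and B5-Cl6 has to break. As drawn, from left to right, this step is a haloboration of an alkyne, boron and the halogen adding to one side over four centres. I read the structures next. C2 carries the hydrogen and C4 carries the isopropyl group. B5 keeps its other two chlorine atoms. Cl6 leaves boron and ends up on C4, while B5 ends up on C2. The triple bond between C2 and C4 is drawn as a double bond in the product. That settles the atoms, and now I need numbers.

The saddle point and the minima on both sides were optimised at B3LYP-D3(BJ)/def2-SVP. Every other level here is a single point on those geometries. So I have two questions. How high is the barrier at each level? How far does each number shift from the geometry's own level?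

The level is B3LYP-D3(BJ)/def2-SVP in the gas phase and the energies are given in electronic energy, unless something else is named; a barrier is counted from the separated molecules. I begin at home. The calculation gives a barrier in electronic energy above the separated molecules at B3LYP-D3(BJ)/def2-SVP in the gas phase that comes to 6.9 kcal/mol. For the whole step I write down a reaction energy of -24.3 kcal/mol in electronic energy between the separate, relaxed molecules of the two sides at B3LYP-D3(BJ)/def2-SVP in the gas phase.

Now I change the basis set. This single point has a barrier in electronic energy above the separated molecules at B3LYP-D3(BJ)/6-31G(d)//B3LYP-D3(BJ)/def2-SVP in the gas phase that comes to 4.5 kcal/mol. Its figure for the whole step is a reaction energy of -26.0 kcal/mol in electronic energy between the separate, relaxed molecules of the two sides at B3LYP-D3(BJ)/6-31G(d)//B3LYP-D3(BJ)/def2-SVP in the gas phase. I note the shift next: in electronic energy in the gas phase, the change from B3LYP-D3(BJ)/def2-SVP to B3LYP-D3(BJ)/6-31G(d)//B3LYP-D3(BJ)/def2-SVP lowers the barrier, counted from the separated molecules, by 2.4 kcal/mol.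

One level remains, and it brings another functional and another basis set. Computed there is a barrier in electronic energy above the separated molecules at M06-2X/def2-TZVP//B3LYP-D3(BJ)/def2-SVP in the gas phase that comes to 13.5 kcal/mol. The same single points yield a reaction energy of -19.0 kcal/mol in electronic energy between the separate, relaxed molecules of the two sides at M06-2X/def2-TZVP//B3LYP-D3(BJ)/def2-SVP in the gas phase. I close with the shift for this level: in electronic energy in the gas phase, the change from B3LYP-D3(BJ)/def2-SVP to M06-2X/def2-TZVP//B3LYP-D3(BJ)/def2-SVP raises the barrier, counted from the separated molecules, by 6.6 kcal/mol.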